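Which bonds change in `C[C@:8](C(F)(F)F)([CH2:3][CH:2]=[CH2:4])[CH:5]=[CH2:1]>>C/[C:8](C(F)(F)F)=[CH:5]/[CH2:1][CH2:4][CH:2]=[CH2:3]`, and how high is the barrier of this step?

Let us start with the groups on the reacting atoms. C8 is a quaternary carbon: it bears a methyl group, a trifluoromethyl group, the methylene carbon C3 and the vinyl carbon C5. C3 links C8 to C2, and C2 carries a double bond to the methylene end C4. C5 carries a double bond to the methylene end C1. The step drawn here, read from left to right, is a Cope rearrangement.

Read along the chain C4, C2, C3, C8, C5, C1, with a double bond at each end. The two methylene ends C4 and C1 join, so the C4-C1 bond forms, and the C3-C8 bond breaks. C2-C3 rises to a double bond and C8-C5 rises to a double bond, while C4-C2 and C5-C1 each drop to a single bond. At the saddle point these six atoms form a chair-shaped ring. New in the product are the link between the methylene groups C4 and C1, a methylene end at C3, and a double bond from C5 to C8, which bears the methyl and trifluoromethyl groups.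

In this class one molecule passes through the saddle point; level, geometries and harmonic frequencies: B3LYP-D3(BJ)/def2-SVP, gas phase; both barriers count from the reactant at its lowest located minimum. To the electronic barrier is added the change in zero-point energy, the energy that a molecule's vibrations keep even at absolute zero. The electronic barrier of this step, 31.8 kcal/mol, becomes 31.1 kcal/mol with zero-point energy: the correction amounts to -0.7 kcal/mol. Counted over 506 of the class's steps, the correction has a median of -1.1 kcal/mol; the middle four fifths reach from -1.5 kcal/mol to -0.5 kcal/mol; the step told here lies inside that range. An estimate for a further step of the class: its electronic barrier with 1.1 kcal/mol taken off, give or take 0.6 kcal/mol; at least four counted steps in five bear that out. Here: 31.8 kcal/mol less 1.1 kcal/mol leaves 30.7 kcal/mol, against 31.1 kcal/mol computed: 0.4 kcal/mol apart, inside the margin. With the geometries unchanged, a better level, ωB97M-V/def2-TZVP, gives this step an electronic barrier of 39.2 kcal/mol.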